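`[cH:3]1[c:10](-[c:7]2[n:8]([n:11]c[n:9]2)-[c:1]2[cH:4]cc(Cl)c[c:5]2[Cl:2])cc(c(OC)c1OC)OC`

How high is the barrier for carrying the dichlorophenyl ring on N8 past the triazole ring? Here is the molecule: `[cH:3]1[c:10](-[c:7]2[n:8]([n:11]c[n:9]2)-[c:1]2[cH:4]cc(Cl)c[c:5]2[Cl:2])cc(c(OC)c1OC)OC`

A neural network potential named OrbMol v2 yielded geometries and energies. Let me read the drawing first. The bond that turns is N8-C1, and it joins the triazole ring to a benzene ring whose other chlorine sits opposite C1. Going round the triazole, N8-N11 comes first, then a ring carbon with its hydrogen, then N9, and back through C7. The trimethoxyphenyl group hangs on C7 through C10, and C10 has C3 as a ring neighbour. What happens here is the passage of two joined aromatic rings through a common plane. Of the four atoms beside the axis, C7 bears an aryl ring, N11 is bare, C5 bears a chlorine and C4 bears a hydrogen.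

The drawing leaves a few things open. Which atoms line up as the rings pass, and how tight does each meeting get? Does the bond N8-C1 stretch on the way? Does the angle at N8 open up? Does the trimethoxyphenyl group stay put, or does it join in?

Shape first. At the saddle point the twist of one ring against the other comes to 0°; it is about 75° at the start and about 80° at the end. At the transition state the dihedral angle C7-N8-C1-C5 comes to 180°. In the flat form C7 lines up with C4, and N11 with C5. A second flat form, C7 beside C5, was left out. At the transition state, where C7 meets C4, C10···H4 is down to 2.21 Å. Where N11 passes C5, the nearest approach is N11···Cl2 at 2.84 Å. N8-C1 runs from 1.42 Å at the start to 1.43 Å at the saddle point and to 1.42 Å at the end. The angle N11-N8-C1 is 120° at all three points. A turn about C10-C7 comes with the motion.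

Now a note on where these values come from. The potential approximates ωB97M-V with def2-TZVPD. On to the energies, then, which answer the opening question and tell me how the two ends compare. Counting starts at the first minimum, with gas-phase electronic energy. The molecule makes a climb of 12.3 kcal/mol to the saddle point. The barrier rests on a single starting conformer. The end minus the start is 0.1 kcal/mol, too little to call one the lower.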